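Look at `C[C:4](C)=[CH:9][O:7][C:8]([NH2:6])=O` as drawn. C4 carries two methyl groups and is double-bonded to C9. C9 carries one hydrogen and an oxygen, labelled O7 on path 1. That oxygen leads on to C8, and C8 bears a carbonyl oxygen and the amino group N6. What can this molecule do? You have two rival paths from the same structure, and you should read each one off its labels.

Path 1 is `C[C:4](C)=[CH:9][O:7][C:8](N)=O>>C[C:4](C)([C:8](N)=O)[CH:9]=[O:7]`. Here C8-C4 forms, C8-O7 breaks, C9-O7 rises to a double bond and C4-C9 drops to a single bond. You can see C8 move from oxygen to carbon. The product `C[C:4](C)([CH:9]=[O:7])[C:8](N)=O` carries an aldehyde group and an amide group on C4.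

Path 2 is `C[C:4](C)=[CH:9]O[C:8](=O)[NH2:6]>>C[C:4](C)([CH:9]1O[C:8]1=O)[NH2:6]`. Here two bonds form, C8-C9 and C4-N6, while C8-N6 breaks and C4-C9 drops to a single bond. The product `C[C:4](C)([NH2:6])[CH:9]1O[C:8]1=O` has a three-membered ring of C9, an oxygen and C8, and the amino group stands on C4. On both paths the reacting atoms form a ring of four atoms at the transition state.

Which path would you bet on from the structures alone? The forecaster thought that a shift of C8 across the double bond would carry a penalty of its own. It reasoned that the open-chain product would offer a new carbonyl at C9 and a new carbon-carbon bond at C4. For path 2 the forecaster argued that a strong carbon-nitrogen bond would have to be paid for. It expected the nitrogen and C8 to reach opposite ends of the double bond in an awkward geometry. It also expected the ring of the product to weigh on the transition state itself. The forecaster expected that path 1 would have the lower barrier. It also guessed the size of the gap between the two.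

What follows is electronic energy at ωB97M-V/def2-TZVP on geometries from B3LYP-D3(BJ)/def2-SVP in the gas phase wherever nothing else is named, with each barrier counted from the minimum at the reactant end of the path. On the order of the two barriers, the blind forecast that path 1 would have the lower barrier holds: the barrier in electronic energy above the minimum at the reactant end of the path at ωB97M-V/def2-TZVP//B3LYP-D3(BJ)/def2-SVP in the gas phase on path 2, 83.7 kcal/mol, is higher than that on path 1, 70.0 kcal/mol. The blind forecast of 22.0 kcal/mol for the gap by which path 1 would lie below the other, both barriers taken in electronic energy above the minimum at the reactant end of the path at ωB97M-V/def2-TZVP//B3LYP-D3(BJ)/def2-SVP in the gas phase, came out 8.3 kcal/mol too large.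

Now follow each path to its transition state. The bond orders are of Wiberg's kind, in the IAO basis, at B3LYP-D3(BJ)/def2-SVP. On path 1 the optimised structure has C8-C4 at 2.43 Å and C8-O7 at 1.98 Å at the transition state of path 1. How far has each bond come? C8-C4 has covered 13% of the way to its product bond order, and C8-O7 has covered 77% of the way to its product bond order. At the transition state of path 1, C8-C4 is less advanced than C8-O7.

Turn to path 2. The saddle point there has C8-C9 at 1.60 Å and C4-N6 at 2.02 Å and C8-N6 at 1.54 Å at the transition state of path 2. C8-N6 at the transition state of path 2, 1.54 Å, is shorter than C4-N6, 2.02 Å. And how far have these bonds come? C8-C9 has covered 68% of the way to its product bond order at the transition state of path 2, and C4-N6 has covered 43% of the way to its product bond order. Next comes the bond that breaks: C8-N6 has covered 32% of the way to its product bond order. C8-C9 is further along than C4-N6 at the transition state of path 2, and C8-C9 is further along than C8-N6 at the transition state of path 2.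

Where does that leave the two barriers? The barrier in electronic energy above the minimum at the reactant end of the path at ωB97M-V/def2-TZVP//B3LYP-D3(BJ)/def2-SVP in the gas phase of path 2 lies 13.7 kcal/mol above that of path 1. On that comparison, path 1 is favoured over path 2, of the paths computed. The transition state is central in both paths. And what about the two ends of the paths? The reaction energy in electronic energy between the minima at the two ends of the path at ωB97M-V/def2-TZVP//B3LYP-D3(BJ)/def2-SVP in the gas phase on path 1, -1.9 kcal/mol, is lower than that on path 2, 31.8 kcal/mol. The calculation also offers a barrier on path 1 of 67.5 kcal/mol in electronic energy above the minimum at the reactant end of the path at B3LYP-D3(BJ)/def2-SVP in the gas phase. Beside it stands a barrier on path 2 of 84.7 kcal/mol in electronic energy above the minimum at the reactant end of the path at B3LYP-D3(BJ)/def2-SVP in the gas phase.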